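Two groups stand on or next to the reacting atoms in `COC(=O)C[N+:6](=[CH2:3])[O-:1].C[Se][CH:4]=[CH2:2]>>COC(=O)C[N:6]1[CH2:3][C@H:4]([Se]C)[CH2:2][O:1]1`: the methylseleno group sits on C4 of the alkene, and a methylene carrying the ester group sits on N6, the nitrogen that also bears C3 and O1. Two bonds form, C3-C4 and O1-C2, and a ring of five atoms closes through N6, C3, C4, C2 and O1. C3-N6 drops to a single bond, and C4-C2 drops to a single bond. The methylseleno group ends up on the ring carbon C4.

As drawn, from left to right, this step is a 1,3-dipolar cycloaddition of a nitrone to an alkene.

At the saddle point the reacting atoms form a ring of five atoms, and the shape is endo, with the methylseleno group as the reference group. That saddle point and the minima on both sides were optimised at B3LYP-D3(BJ)/def2-SVP in the gas phase; each other level named here is a single point on those geometries. How high is the barrier to this step, and what does each of those other levels do to the number?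

The setting, unless another is named: electronic energy, B3LYP-D3(BJ)/def2-SVP, the gas phase, with a barrier measured from the separated molecules.

The dispersion term comes up at the start: at B3LYP-D3(BJ)/def2-SVP, in electronic energy, the D3(BJ) dispersion term lowers the barrier, counted from the separated molecules, by 8.1 kcal/mol. Two further basis sets come next. With the one, in electronic energy in the gas phase, the change from B3LYP-D3(BJ)/def2-SVP to B3LYP-D3(BJ)/6-31G(d)//B3LYP-D3(BJ)/def2-SVP lowers the barrier, counted from the separated molecules, by 1.4 kcal/mol. With the other, in electronic energy in the gas phase, the change from B3LYP-D3(BJ)/def2-SVP to B3LYP-D3(BJ)/def2-TZVP//B3LYP-D3(BJ)/def2-SVP raises the barrier, counted from the separated molecules, by 4.9 kcal/mol. Two remaining levels each carry another functional. For the one, in electronic energy in the gas phase, the change from B3LYP-D3(BJ)/def2-SVP to ωB97M-V/def2-TZVP//B3LYP-D3(BJ)/def2-SVP raises the barrier, counted from the separated molecules, by 5.3 kcal/mol. For the other, in electronic energy in the gas phase, the change from B3LYP-D3(BJ)/def2-SVP to ωB97X-D/def2-TZVP//B3LYP-D3(BJ)/def2-SVP raises the barrier, counted from the separated molecules, by 7.6 kcal/mol.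

What, then, is the barrier itself at each level? On the geometries optimised at B3LYP-D3(BJ)/def2-SVP, the saddle point's and those of the minima on both sides, the barrier in electronic energy above the separated molecules in the gas phase comes to 5.5 kcal/mol at B3LYP-D3(BJ)/def2-SVP, 13.6 kcal/mol at B3LYP/def2-SVP, 4.1 kcal/mol at B3LYP-D3(BJ)/6-31G(d), 10.4 kcal/mol at B3LYP-D3(BJ)/def2-TZVP, 10.8 kcal/mol at ωB97M-V/def2-TZVP and 13.1 kcal/mol at ωB97X-D/def2-TZVP.

How does the step as a whole come out, level by level? The calculation has a -32.3 kcal/mol reaction energy at B3LYP-D3(BJ)/def2-SVP in the gas phase, in electronic energy, between the separate, relaxed molecules of the two sides. Next stands a -24.3 kcal/mol reaction energy at B3LYP/def2-SVP//B3LYP-D3(BJ)/def2-SVP in the gas phase, in electronic energy, between the separate, relaxed molecules of the two sides. The two further basis sets bring a -35.2 kcal/mol reaction energy at B3LYP-D3(BJ)/6-31G(d)//B3LYP-D3(BJ)/def2-SVP in the gas phase, in electronic energy, between the separate, relaxed molecules of the two sides. Then comes a -25.0 kcal/mol reaction energy at B3LYP-D3(BJ)/def2-TZVP//B3LYP-D3(BJ)/def2-SVP in the gas phase, in electronic energy, between the separate, relaxed molecules of the two sides. The two remaining levels give a -34.7 kcal/mol reaction energy at ωB97M-V/def2-TZVP//B3LYP-D3(BJ)/def2-SVP in the gas phase, in electronic energy, between the separate, relaxed molecules of the two sides. The series ends with a -31.3 kcal/mol reaction energy at ωB97X-D/def2-TZVP//B3LYP-D3(BJ)/def2-SVP in the gas phase, in electronic energy, between the separate, relaxed molecules of the two sides.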